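Which bonds have to be made and broken in `c1ccc([C:9](=[CH2:6])/[CH:2]=[CH:5]\[CH3:3])nc1>>c1ccc(/[C:9]([CH3:6])=[CH:2]/[CH:5]=[CH2:3])nc1`, and how high is the barrier?

The bond to make is H3-C6, and the bond to break is H3-C3. As drawn, from left to right, this step is a [1,5]-sigmatropic hydrogen shift.

Let us take the reactant slowly, from one end to the other. It is a conjugated diene that carries a pyridine ring. C9 is bound to that ring through the ring carbon next to the nitrogen, and C9 also holds a double bond to C6, a terminal methylene carbon. A single bond joins C9 to C2, and C2 is double-bonded to C5. C2 and C5 each carry one hydrogen. C5 also bears the methyl carbon C3, and H3 is one of the three hydrogens on C3. As drawn, C9 and C3 stand cis across the double bond between C2 and C5.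

Now trace the five-carbon chain C3, C5, C2, C9, C6. H3 starts on one end of this chain, on C3, and finishes on the other end, on C6. The pyridine ring has no bond that changes. Along the chain, four carbon-carbon bonds change their order: C3-C5 rises to a double bond, C5-C2 drops to a single bond, C2-C9 rises to a double bond, and C9-C6 drops to a single bond.

In the product, C6 is a methyl carbon that carries the former H3, and C3 is a terminal methylene end. C9 keeps the pyridine ring and is now double-bonded to C2, and the ring and C5 stand trans across that new double bond as drawn.

Gas phase, electronic energies, barriers from the reactant at its lowest located minimum; the geometries come from B3LYP-D3(BJ)/def2-SVP.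

This step's barrier is 33.4 kcal/mol at B3LYP/def2-SVP and 32.9 kcal/mol at B3LYP-D3(BJ)/def2-SVP: it moves by -0.5 kcal/mol.

The class's own record, 502 steps computed alike: a median move of -1.2 kcal/mol, eight of ten from -2.9 kcal/mol to +0.6 kcal/mol: this step lies inside that span.

In eight of ten or more of these steps the class's median, added to the barrier at B3LYP/def2-SVP, gave the barrier at B3LYP-D3(BJ)/def2-SVP to within 1.8 kcal/mol: on a next step of the class computed alike allow for that much.

For this step too the sum came within the allowance: 32.2 kcal/mol, 0.7 kcal/mol from its barrier at B3LYP-D3(BJ)/def2-SVP.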